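`Clc1ccc([C:9]#[N+:4][S-:1])cc1.CO[C:5]#[CH:8]`

In one reactant, C9 carries a chlorophenyl group and is triply bonded to N4, which bears a formal positive charge and is joined to S1, which bears a formal negative charge. In the other reactant, C5 carries a methoxy group through its oxygen, C8 carries one hydrogen, and C5 and C8 are joined by a triple bond. The reaction as drawn is `Clc1ccc([C:9]#[N+:4][S-:1])cc1.CO[C:5]#[CH:8]>>CO[c:5]1[c:9](-c2ccc(Cl)cc2)[n:4][s:1][cH:8]1`. As drawn, from left to right, this step is a 1,3-dipolar cycloaddition of a nitrile sulfide to an alkyne. Two bonds form, C9-C5 and S1-C8, and each joins an end of one reactant to an end of the other. The atoms C5, C9, N4, S1 and C8 then make up a five-membered ring in the product, with the methoxy group on C5, the chlorophenyl group on C9 and the hydrogen on C8. C9-N4 and C5-C8, drawn triple in the reactants, stand as ring bonds there.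

The saddle point and the minima on both sides were optimised at B3LYP-D3(BJ)/def2-SVP, and every other level below is a single point on those geometries. How high does the barrier to this step stand on these structures, and what does each of the other levels give for the same saddle point? What reaction energy goes with each level, and how far does each barrier lie from the one at the level of the optimisation?

What follows is electronic energy at B3LYP-D3(BJ)/def2-SVP in the gas phase wherever nothing else is named, with each barrier counted from the separated molecules. For the optimised saddle point the calculation gives a 7.9 kcal/mol barrier in electronic energy above the separated molecules at B3LYP-D3(BJ)/def2-SVP in the gas phase. The first single point on that structure yields a 14.7 kcal/mol barrier in electronic energy above the separated molecules at B3LYP/6-31G(d)//B3LYP-D3(BJ)/def2-SVP in the gas phase. The second returns a 7.7 kcal/mol barrier in electronic energy above the separated molecules at PBE0-D3(BJ)/def2-SVP//B3LYP-D3(BJ)/def2-SVP in the gas phase. The third brings a 14.2 kcal/mol barrier in electronic energy above the separated molecules at M06-2X/def2-TZVP//B3LYP-D3(BJ)/def2-SVP in the gas phase. The series closes with a 13.7 kcal/mol barrier in electronic energy above the separated molecules at ωB97X-D/6-311+G(d,p)//B3LYP-D3(BJ)/def2-SVP in the gas phase.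

Now the reaction energies. The minima as optimised carry a reaction energy in electronic energy between the separate, relaxed molecules of the two sides at B3LYP-D3(BJ)/def2-SVP in the gas phase that comes to -86.7 kcal/mol. The first single point on these minima yields a reaction energy in electronic energy between the separate, relaxed molecules of the two sides at B3LYP/6-31G(d)//B3LYP-D3(BJ)/def2-SVP in the gas phase that comes to -80.4 kcal/mol. The second returns a reaction energy in electronic energy between the separate, relaxed molecules of the two sides at PBE0-D3(BJ)/def2-SVP//B3LYP-D3(BJ)/def2-SVP in the gas phase that comes to -97.1 kcal/mol. The third brings a reaction energy in electronic energy between the separate, relaxed molecules of the two sides at M06-2X/def2-TZVP//B3LYP-D3(BJ)/def2-SVP in the gas phase that comes to -86.1 kcal/mol. The series closes with a reaction energy in electronic energy between the separate, relaxed molecules of the two sides at ωB97X-D/6-311+G(d,p)//B3LYP-D3(BJ)/def2-SVP in the gas phase that comes to -88.3 kcal/mol.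

What remains is the distance of each single-point barrier from the barrier of the optimisation level, taken in the same sequence of levels. To begin, set against B3LYP-D3(BJ)/def2-SVP, B3LYP/6-31G(d)//B3LYP-D3(BJ)/def2-SVP raises the barrier, counted from the separated molecules, by 6.8 kcal/mol, both in electronic energy in the gas phase. Next, set against B3LYP-D3(BJ)/def2-SVP, PBE0-D3(BJ)/def2-SVP//B3LYP-D3(BJ)/def2-SVP moves the barrier, counted from the separated molecules, by 0.2 kcal/mol, which counts as about the same, both in electronic energy in the gas phase. Then, set against B3LYP-D3(BJ)/def2-SVP, M06-2X/def2-TZVP//B3LYP-D3(BJ)/def2-SVP raises the barrier, counted from the separated molecules, by 6.2 kcal/mol, both in electronic energy in the gas phase. Finally, set against B3LYP-D3(BJ)/def2-SVP, ωB97X-D/6-311+G(d,p)//B3LYP-D3(BJ)/def2-SVP raises the barrier, counted from the separated molecules, by 5.8 kcal/mol, both in electronic energy in the gas phase.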